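Start with the frontier orbitals, and name the two molecules for that purpose: partner A is `C[N-:5][N+:1]#[C:2]c1cccc(F)c1`, which bears N1, C2 and N5, and partner B is `CS(=O)(=O)[C:7]#[N:9]`, which bears C7 and N9. Partner A has the HOMO of partner A at -5.5 eV at B3LYP-D3(BJ)/def2-SVP and the LUMO of partner A at -1.4 eV at B3LYP-D3(BJ)/def2-SVP. Partner B has the HOMO of partner B at -9.2 eV at B3LYP-D3(BJ)/def2-SVP and the LUMO of partner B at -1.3 eV at B3LYP-D3(BJ)/def2-SVP. Two pairings of these orbitals are possible, and each has its own gap. The gap from the HOMO of partner B to the LUMO of partner A at B3LYP-D3(BJ)/def2-SVP, 7.8 eV, is larger than the gap from the HOMO of partner A to the LUMO of partner B at B3LYP-D3(BJ)/def2-SVP, 4.2 eV. Orbital energies of separate molecules say nothing yet about the encounter itself, so a careful reader turns to the structures.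

As drawn, the reaction runs `C[N-:5][N+:1]#[C:2]c1cccc(F)c1.CS(=O)(=O)[C:7]#[N:9]>>CS(=O)(=O)[c:7]1[n:5](C)[n:1][c:2](-c2cccc(F)c2)[n:9]1`. As drawn, from left to right, this step is a 1,3-dipolar cycloaddition of a nitrile imine to a cyano group.

What has to change? Two bonds have to form, C2-N9 and N5-C7. The product holds a five-membered ring. N5 carries a methyl group, C2 carries the fluorophenyl ring, and C7 carries the methylsulfonyl group. C2-N1 and N9-C7 are each drawn triple in the reactants, and both stand in the ring of the product. Do the new bonds grow at an even pace, and how much of the old triple bonds survives at the saddle point?

Distances come next. N5-C7 at the transition state, 2.13 Å, is shorter than C2-N9, 2.50 Å. For comparison, the path ends with a C2-N9 distance of 1.37 Å at the product end of the path and an N5-C7 distance of 1.35 Å.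

Distances alone leave the degree of bonding open. Charges are IAO charges and bond orders are Wiberg bond orders in the IAO basis, at B3LYP-D3(BJ)/def2-SVP. The new bonds show a C2-N9 bond order of 0.14 at the transition state and an N5-C7 bond order of 0.26. The two old bonds show a C2-N1 bond order of 2.16 and an N9-C7 bond order of 2.64. Where does that place the saddle point on the path? The two forming bonds have made 13% of their change in bond order on average, and this is an early transition state.

Is this a genuine saddle point, and do both new bonds take part in its motion? The optimised structure has a single imaginary frequency of 172i cm-1. C2-N9 makes up 52% of the stretching of the two forming bonds in the imaginary mode, and N5-C7 makes up 48% of the stretching of the two forming bonds in the imaginary mode.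

Which partner gives electrons once the two have met? Partner A has given up 0.22 e of charge at the transition state, and partner B has taken up 0.22 e of charge at the transition state.

Energies have to be pinned down before anything can be said about cost: the level is ωB97M-V/def2-TZVP//B3LYP-D3(BJ)/def2-SVP in the gas phase, the energies are given in free energy (low modes after Grimme, 1 atm) and a barrier is counted from the separated molecules, unless something else is named. What does it take to bend each partner into shape? The electronic distortion energy of partner B at B3LYP-D3(BJ)/def2-SVP in the gas phase, 4.8 kcal/mol, is smaller than that of partner A, 8.8 kcal/mol. Set against this cost is an electronic interaction energy of -23.1 kcal/mol between the two distorted partners at the transition state at B3LYP-D3(BJ)/def2-SVP in the gas phase.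

How high is the climb? The calculation gives a barrier of 12.3 kcal/mol at ωB97M-V/def2-TZVP//B3LYP-D3(BJ)/def2-SVP in the gas phase, in free energy (low modes after Grimme, 1 atm), above the separated molecules.

And where does the step end? It ends with a reaction energy of -79.4 kcal/mol at ωB97M-V/def2-TZVP//B3LYP-D3(BJ)/def2-SVP in the gas phase, in free energy (low modes after Grimme, 1 atm), between the separate, relaxed molecules of the two sides.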